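Which bonds change in the step `COC[CH2:9][OH:5].CC(C)[CH:1]=[O:3]>>COC[CH:9]=[O:5].CC(C)[CH2:1][OH:3]`, what barrier does each of two calculations give for it, and what is to be allowed for on a next step of its class?

As drawn, from left to right, this step is an uncatalysed transfer of two hydrogens from an alcohol to a carbonyl group.

H9-C1 and H5-O3 have to be made, and H9-C9 and O5-H5 have to be broken. Two bonds form and two break, and each of these four bonds has a hydrogen at one end. In the same step, C9-O5 rises to a double bond and C1-O3 drops to a single bond.

The alcohol is `COC[CH2:9][OH:5]`. Its C9 is a methylene carbon: it bears the hydroxyl oxygen O5, the hydrogen H9, a second hydrogen that stays in place, and a neighbouring methylene carbon. That neighbouring carbon carries the methoxy group, and the methoxy oxygen stands outside the list of changing bonds. H5 is the hydroxyl hydrogen on O5.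

The carbonyl partner is isobutyraldehyde, `CC(C)[CH:1]=[O:3]`. Its C1 bears O3 by a double bond, one hydrogen of its own and an isopropyl group, whose branching carbon carries two methyl groups. O3 is bonded to C1 alone.

Neither molecule has a ring or a formal charge. H9 passes from carbon to carbon, from C9 to C1, and H5 passes from oxygen to oxygen, from O5 to O3.

In the aldehyde `COC[CH:9]=[O:5]`, methoxyacetaldehyde, C9 now bears O5 by a double bond and keeps one hydrogen. In the alcohol `CC(C)[CH2:1][OH:3]`, C1 now bears the former H9 beside its own hydrogen, and O3 now bears the former H5.

Barriers from the separated molecules, in electronic energy, in the gas phase, on geometries optimised at B3LYP-D3(BJ)/def2-SVP.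

This step's barrier is 25.9 kcal/mol at B3LYP/def2-SVP and 20.5 kcal/mol at B3LYP-D3(BJ)/def2-SVP: it moves by -5.4 kcal/mol.

The class's own record, 51 steps computed alike: a median move of -5.2 kcal/mol, eight of ten from -6.9 kcal/mol to -4.1 kcal/mol: this step lies inside that span.

Add the class's median to a barrier at B3LYP/def2-SVP: in eight of ten or more of these steps the sum lay within 1.7 kcal/mol of the barrier at B3LYP-D3(BJ)/def2-SVP; on a next step of the class allow for as much.

On this step itself 25.9 kcal/mol with the median added gives 20.7 kcal/mol, 0.2 kcal/mol from the 20.5 kcal/mol at B3LYP-D3(BJ)/def2-SVP: within that allowance; taken as it is, the barrier at B3LYP/def2-SVP misses that at B3LYP-D3(BJ)/def2-SVP by 5.4 kcal/mol; this step is itself among the 51 steps counted. This step's barrier is better taken from ωB97M-V/def2-TZVP, which on the same geometries gives 29.1 kcal/mol.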